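`CCOC(=O)/[CH:7]=[CH:6]/[O:5][CH2:8][C:2]#[CH:3]>>CCOC(=O)[C@H:7]([CH:3]=[C:2]=[CH2:8])[CH:6]=[O:5]`

`COc1ccc(/[CH:7]=[CH:6]/[O:5][CH2:8][C:2]#[CH:3])cc1>>COc1ccc([C@H:7]([CH:3]=[C:2]=[CH2:8])[CH:6]=[O:5])cc1`

The two reactions drawn here belong to one class: read from left to right, each is a propargyl Claisen-type [3,3]-sigmatropic rearrangement to an allene.

What stays the same in the ethoxycarbonyl member and the 4-methoxyphenyl member is the reacting chain of six atoms: C7, C6, O5, C8, C2 and C3. C7 and C6 are joined by a double bond, C6 carries O5 as an enol ether oxygen, and O5 carries the propargyl unit, in which the methylene carbon C8 is attached to the terminal alkyne C2-C3. In both reactions C7-C3 forms and O5-C8 breaks, and the reacting atoms form a ring of six atoms at the transition state. As drawn, C6-O5 rises to a double bond and C7-C6 drops to a single bond, while C8-C2 rises to a double bond and C2-C3 drops from a triple to a double bond. The one group that is changed sits on C7, an atom that gains a bond: the ethoxycarbonyl member carries an ethyl ester there, joined through its carbonyl carbon, and the 4-methoxyphenyl member carries a benzene ring, joined directly, with the methoxy group at the para position. Each product is an aldehyde at C6 whose C7 bears that group, a hydrogen and the allene C3, C2, C8, which ends in a methylene at C8.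

Two barriers that lie 1.0 kcal/mol or less apart count as too close to call; either member's barrier starts from the reactant at its lowest located minimum; both media use one set of geometries, optimised in the gas phase; the numbers compared are electronic energies at B3LYP-D3(BJ)/def2-SVP.

In the gas phase one finds a barrier of 30.2 kcal/mol for the ethoxycarbonyl member and of 26.2 kcal/mol for the 4-methoxyphenyl member: the two lie 4.0 kcal/mol apart, and the 4-methoxyphenyl member has the lower barrier.

The ethoxycarbonyl member's barrier stands at 30.6 kcal/mol and the 4-methoxyphenyl member's at 27.1 kcal/mol in a conductor-like polarizable continuum model of acetonitrile, a gap of 3.5 kcal/mol with the 4-methoxyphenyl member as the lower.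

Between the gas phase and the conductor-like model of acetonitrile the two barriers move by +0.4 kcal/mol (the ethoxycarbonyl member) and +0.9 kcal/mol (the 4-methoxyphenyl member); the gap between the two, counted as the 4-methoxyphenyl member's barrier less the ethoxycarbonyl member's, changes from -4.0 kcal/mol to -3.5 kcal/mol, by 0.5 kcal/mol.

Taking the counted pairs of the class together, 79 pairs of 54 reactions, a gap moves by 0.4 kcal/mol in the median where a barrier moves by 0.5 kcal/mol (sizes alone), and by 0.7 kcal/mol or less in eight pairs of ten; 64 of the pairs have a gap that is called in the gas phase: in the conductor-like model of acetonitrile the order is kept in 62 of these, turned round in none and too close to call in 2; the count takes in this pair too.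

For a further pair of this class, the estimate of the gap in the conductor-like model of acetonitrile is the gap in the gas phase, to within 0.7 kcal/mol in eight cases of ten; the barriers themselves move somewhat further: 0.5 kcal/mol in the median against 0.4 kcal/mol, less than twice as far; these numbers leave aside how near the continuum model comes to the truth.

This pair's own move of the gap, 0.5 kcal/mol, lies within the 0.7 kcal/mol that covers eight cases of ten; and the order stands: the lower barrier is the 4-methoxyphenyl member's in the gas phase and in the conductor-like model of acetonitrile.

How often such an estimate holds was counted on some computed cases of the class; for further cases it may hold less often.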